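Exam question: follow the step `O=[N+]([O-])c1cccc([C:9]#[N+:7][O-:3])c1.CC(=O)[C:1]#[CH:2]>>CC(=O)[c:1]1[o:3][n:7][c:9](-c2cccc([N+](=O)[O-])c2)[cH:2]1` from its reactant end to its product end.

Two bonds have to be made, C9-C2 and O3-C1, and no bond in the drawing has to be cut outright. C9 is the carbon of the nitrile oxide, bonded to a benzene ring that also carries a nitro group in the meta position. It is joined by a triple bond to N7, which bears a formal positive charge, and N7 is joined to O3, which bears a formal negative charge. The partner is an alkyne: C1 carries the acetyl group, C2 carries a hydrogen, and the triple bond C2-C1 links them. C9-C2 forms between the carbon end of the nitrile oxide and the hydrogen-bearing alkyne carbon, and O3-C1 forms between its oxygen end and the acetyl-bearing alkyne carbon. The product carries a five-membered ring with a ring oxygen bonded to a ring nitrogen. There the acetyl group stands on C1, the nitrophenyl group stands on C9, and C2 keeps its hydrogen. Both formal charges are gone from O3 and N7 in the drawing of the product. The step drawn here, read from left to right, is a 1,3-dipolar cycloaddition of a nitrile oxide to an alkyne.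

For the numbers to come, the level is B3LYP-D3(BJ)/def2-SVP in the gas phase, the energies are given in electronic energy and a barrier is counted from the complex of the two partners, unless something else is named. Throughout, the bond orders are of Wiberg's kind, in the IAO basis.

The two distances to watch are those of C9-C2 and O3-C1: 3% into the stretch of the path in which the bonds change, the electronic energy at B3LYP-D3(BJ)/def2-SVP in the gas phase stands at 12.9 kcal/mol above the complex of the two partners; C9-C2 is 2.46 Å long (bond order 0.09), O3-C1 is 2.62 Å long (0.05). Where does the transition state lie? The transition state comes at 22% of the stretch of the path in which the bonds change. How far have the two forming bonds come there? At the transition state the two forming bonds stand, on average, at 18% of their change in bond order; under 40% counts as early and over 60% as late, so it is early; the per cent of the stretch measures something else, the place on the way. How high is the climb to it? The step has a 16.4 kcal/mol barrier above the complex of the two partners, in electronic energy at B3LYP-D3(BJ)/def2-SVP in the gas phase. Beside it stands an 18.6 kcal/mol barrier above the complex of the two partners, in electronic energy at ωB97M-V/def2-TZVP//B3LYP-D3(BJ)/def2-SVP in the gas phase.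

Do C9-C2 and O3-C1 change together or one after the other? Along the path C9-C2 changes before O3-C1. C9-C2 reaches half of its change at 40% of the stretch of the path in which the bonds change, and O3-C1 reaches half of its change at 61% of that stretch. The path has a single stage.

Once more the eye goes to C9-C2 and O3-C1: 97% into the stretch of the path in which the bonds change, the electronic energy at B3LYP-D3(BJ)/def2-SVP in the gas phase stands at 57.0 kcal/mol below the complex of the two partners; C9-C2 is 1.47 Å long (bond order 1.17), O3-C1 is 1.49 Å long (1.02). The point at 97% of that stretch is not the path's end: its energy stands 20.2 kcal/mol above the minimum at the product end of the path. The calculation gives a -77.2 kcal/mol reaction energy between the minima at the two ends of the path, in electronic energy at B3LYP-D3(BJ)/def2-SVP in the gas phase.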